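`COc1cccc(-c2ccc[n:2]c2)c1.[CH2:5]1[O:6][O:8]1`

The bond N2-O6 has to be made, and the bonds O6-O8 and O6-C5 have to be broken, in the step `COc1cccc(-c2ccc[n:2]c2)c1.[CH2:5]1[O:6][O:8]1>>COc1cccc(-c2ccc[n+:2]([O-:6])c2)c1.[CH2:5]=[O:8]`. The pyridine ring of `COc1cccc(-c2ccc[n:2]c2)c1` holds the ring nitrogen N2, and `[CH2:5]1[O:6][O:8]1` is a three-membered ring of C5, O6 and O8. O6 leaves that ring and ends on N2, which carries a formal positive charge in `COc1cccc(-c2ccc[n+:2]([O-:6])c2)c1`, while O6 carries a formal negative charge there. C5 and O8 stay joined and leave as `[CH2:5]=[O:8]`. O8-C5 rises to a double bond. As drawn, from left to right, this step is an oxidation of a pyridine at nitrogen to its N-oxide by a dioxirane. The saddle point and the minima on both sides were optimised at B3LYP-D3(BJ)/def2-SVP; each other level here is a single point on those geometries.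

How high is the barrier for this transfer of O6 at the level of the geometries? What do the two single-point levels give for the same saddle point, and how far does each stand from the level of the geometries? Unless something else is named, an energy here is an electronic energy at B3LYP-D3(BJ)/def2-SVP in the gas phase and a barrier is counted from the separated molecules. The calculation starts from a 9.4 kcal/mol barrier at B3LYP-D3(BJ)/def2-SVP in the gas phase, in electronic energy, above the separated molecules. The first single-point level yields a 23.5 kcal/mol barrier at M06-2X/def2-TZVP//B3LYP-D3(BJ)/def2-SVP in the gas phase, in electronic energy, above the separated molecules. The second single-point level returns a 13.9 kcal/mol barrier at PBE0-D3(BJ)/def2-TZVP//B3LYP-D3(BJ)/def2-SVP in the gas phase, in electronic energy, above the separated molecules.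

What energy separates the two sides of the step? The optimisation level puts the step at a reaction energy of -34.5 kcal/mol at B3LYP-D3(BJ)/def2-SVP in the gas phase, in electronic energy, between the separate, relaxed molecules of the two sides. The first single-point level yields a reaction energy of -27.1 kcal/mol at M06-2X/def2-TZVP//B3LYP-D3(BJ)/def2-SVP in the gas phase, in electronic energy, between the separate, relaxed molecules of the two sides. The second single-point level returns a reaction energy of -30.7 kcal/mol at PBE0-D3(BJ)/def2-TZVP//B3LYP-D3(BJ)/def2-SVP in the gas phase, in electronic energy, between the separate, relaxed molecules of the two sides.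

Now the barrier again, level against level. In electronic energy in the gas phase, the change from B3LYP-D3(BJ)/def2-SVP to M06-2X/def2-TZVP//B3LYP-D3(BJ)/def2-SVP raises the barrier, counted from the separated molecules, by 14.1 kcal/mol. For the second single-point level, in electronic energy in the gas phase, the change from B3LYP-D3(BJ)/def2-SVP to PBE0-D3(BJ)/def2-TZVP//B3LYP-D3(BJ)/def2-SVP raises the barrier, counted from the separated molecules, by 4.5 kcal/mol. Outside that comparison, ωB97M-V/def2-TZVP, which benchmarks usually find more accurate, gives this step a barrier of 20.2 kcal/mol and a reaction energy of -27.6 kcal/mol on the same geometries.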